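The question is what a change in the level of theory does to the barrier and the reaction energy of the step `CC[C@@:6]1(C=O)[CH2:7][C:8](=O)[O:3]1>>CC[C:6](C=O)=[CH2:7].O=[C:8]=[O:3]`.

The answer starts at the drawn reactant. C6 carries an ethyl group and a formyl group, and it is also bonded to the ring oxygen O3 and to the methylene carbon C7. C7 stands between C6 and C8. C8 is a carbonyl carbon: it is bonded to O3 and carries a second oxygen outside the ring. C6, C7, C8 and O3 make up a four-membered ring.

Comparing the two sides of the drawing, C7-C8 breaks and C6-O3 breaks. C7-C6 rises to a double bond, and O3-C8 rises to a double bond. The four ring atoms therefore split into two pairs: C6 and C7 remain in `[CH2:7]=[C:6](C=O)CC`, where the ethyl and formyl groups are still on C6, while C8 and O3 leave in `O=[C:8]=[O:3]`, along with the carbonyl oxygen of C8. As drawn, from left to right, this step is a loss of carbon dioxide from a beta-lactone ([2+2] cycloreversion to an alkene).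

The saddle point and the minima on both sides were optimised at B3LYP-D3(BJ)/def2-SVP in gas phase. The levels B3LYP-D3(BJ)/def2-TZVP and M06-2X/def2-TZVP are single points on those structures. Three questions are open. In which direction does each of these two levels shift the barrier, and by how much? How high is the barrier at each level? What energy separates the two sides at each level?

Unless something else is named, an energy here is an electronic energy at B3LYP-D3(BJ)/def2-SVP in the gas phase, and a barrier is counted from the reactant at its lowest located minimum.

The change of basis set comes first: going from B3LYP-D3(BJ)/def2-SVP to B3LYP-D3(BJ)/def2-TZVP//B3LYP-D3(BJ)/def2-SVP, in electronic energy in the gas phase, lowers the barrier, counted from the reactant at its lowest located minimum, by 2.6 kcal/mol. The second shift replaces both functional and basis set: going from B3LYP-D3(BJ)/def2-SVP to M06-2X/def2-TZVP//B3LYP-D3(BJ)/def2-SVP, in electronic energy in the gas phase, raises the barrier, counted from the reactant at its lowest located minimum, by 7.1 kcal/mol.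

How high is the barrier for these two bond breakings at each level? Keeping the structures of the saddle point and of the minima on both sides as B3LYP-D3(BJ)/def2-SVP gave them, the barrier in electronic energy above the reactant at its lowest located minimum in the gas phase is 35.3 kcal/mol at B3LYP-D3(BJ)/def2-SVP, 32.7 kcal/mol at B3LYP-D3(BJ)/def2-TZVP and 42.4 kcal/mol at M06-2X/def2-TZVP.

The two sides of the step remain to be compared. The calculation arrives at a reaction energy in electronic energy between the separate, relaxed molecules of the two sides at B3LYP-D3(BJ)/def2-SVP in the gas phase that comes to -13.3 kcal/mol. Beside it stands a reaction energy in electronic energy between the separate, relaxed molecules of the two sides at B3LYP-D3(BJ)/def2-TZVP//B3LYP-D3(BJ)/def2-SVP in the gas phase that comes to -19.0 kcal/mol. The remaining level completes the set with a reaction energy in electronic energy between the separate, relaxed molecules of the two sides at M06-2X/def2-TZVP//B3LYP-D3(BJ)/def2-SVP in the gas phase that comes to -13.7 kcal/mol.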